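`N[c:12]1[c:4]([C:14](=O)[NH2:6])[c:11](-[c:3]2[c:1]([F:9])cc(F)c[cH:13]2)[c:5]([C:7](=O)[NH2:8])[s:10]1`

Two primary amide groups on a thiophene ring and a fluorinated benzene ring surround the bond C11-C3 in this molecule: `N[c:12]1[c:4]([C:14](=O)[NH2:6])[c:11](-[c:3]2[c:1]([F:9])cc(F)c[cH:13]2)[c:5]([C:7](=O)[NH2:8])[s:10]1`. Next to the axis, C1 bears a fluorine, C13 bears a hydrogen, C4 bears an acyl carbon and C5 bears an acyl carbon. The motion is a biaryl-type turn through the plane. The thiophene ring holds sulfur S10 between C5 and C12, and C12 carries an amino group. The benzene ring carries a second fluorine on an unlabelled carbon away from the axis. The amide carbons C14 and C7 stand on the thiophene ring, each with its own nitrogen, N6 and N8, and its own oxygen. The drawing leaves several questions open. Which atoms pass each other as the benzene ring sweeps through the plane of the thiophene ring? How far does the twist travel? Do the amide groups stay still while the axis turns? What does the passage cost, and do the two minima lie at the same energy? Does the opposite turn meet different partners? The twist about C11-C3 goes from about 80° in the first minimum to 6° at the transition state and to about 70° in the second minimum. The dihedral angle C4-C11-C3-C1 measures 170° at the transition state. At the transition state C4 faces C13 and C5 faces C1. Along the flank of C4, the nearest approach on that side is C14···H13 at 2.27 Å. Across the thiophene ring, at C5, the nearest approach on that side is C7···F9 at 2.49 Å. The motion takes a turn about C4-C14 with it, and the group joined through C7-C5 turns along with it. Gas phase and electronic energy hold throughout, and the start of the turn is the zero. The neural network potential OrbMol v2 stands in for ωB97M-V/def2-TZVPD throughout; only one starting conformer was followed. The path crosses a saddle point 20.4 kcal/mol above the start. The second minimum sits 1.2 kcal/mol above the first. The opposite turn meets the same kinds of group, as one ring is alike on both sides of the axis.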